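How far does the barrier of `CS[C:4](=[S:5])[O:6][C@H:7]1CCC[CH2:2]1>>CS[C:4]([SH:5])=[O:6].C1C[CH:7]=[CH:2]C1` depend on the kind of calculation behind it, and what do I allow for on a next step of the same class?

Start with the bonds that have to be made and broken: H2-S5 has to form, and H2-C2 and C7-O6 have to break. As drawn, from left to right, this step is a Chugaev elimination. Now take the reactant piece by piece. It has a cyclopentane ring, and two neighbouring ring carbons take part. C7 bears O6 and one hydrogen, and C2 bears H2 and one further hydrogen. O6 links the ring to C4, a carbon with three partners: O6, S5 by a double bond, and the sulfur of a methylthio group. The chain from C7 runs through O6 and C4 to S5, and H2 on C2 is the atom that passes across to S5. At the saddle point the reacting atoms form a ring of six atoms. Two molecules come out. In one, C2-C7 rises to a double bond, and the ring is now cyclopentene. In the other, O6-C4 rises to a double bond, C4-S5 drops to a single bond, and S5 bears the former H2.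

Electronic energies in the gas phase, barriers from the reactant at its lowest located minimum; both levels on geometries from B3LYP-D3(BJ)/def2-SVP. From M06-2X/def2-TZVP to ωB97M-V/def2-TZVP this step's barrier goes from 37.0 kcal/mol to 34.9 kcal/mol: by -2.1 kcal/mol. That move has a median of -1.6 kcal/mol in its class (105 steps computed alike) and runs from -2.0 kcal/mol to -1.1 kcal/mol in eight of ten: this step lies under the lower end of that span. In eight of ten or more of these steps the class's median, added to the barrier at M06-2X/def2-TZVP, gave the barrier at ωB97M-V/def2-TZVP to within 0.5 kcal/mol: on a next step of the class computed alike allow for that much. If nothing is added, this step's barrier at M06-2X/def2-TZVP is 2.1 kcal/mol off the one at ωB97M-V/def2-TZVP; the sum with the median, 35.4 kcal/mol, is 0.5 kcal/mol off, within the allowance; that allowance is the span's longer side from the median: a step can lie beyond the end nearer the median and within the allowance. This step is itself among the 105 steps counted.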